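Student: When someone quotes the barrier for this cycloaddition, which number do they mean?

Start with the structures as drawn. The diene `Cl[C:4]1=[CH:6][CH:1]=[CH:8]C1` is a five-membered ring, and its end carbon C4 carries a chlorine, while the other end, C8, carries only hydrogen. In `O=C[C:9](Cl)=[CH2:5]` the carbon C9 bears both a chlorine and a formyl group, and C5 is a plain methylene end. C4-C5 forms and C8-C9 forms, giving the bicyclic product `O=C[C@:9]1(Cl)[C@H:8]2C[C@:4](Cl)([CH:6]=[CH:1]2)[CH2:5]1`. The reacting atoms make a ring of six at the transition state, which is endo, with the formyl group s-cis to the C5-C9 double bond.

What would one expect before any number? The forecaster reasoned that the ring already fixes the diene in its reactive shape and that this side should cost nothing extra. It thought that the formyl group and the chlorine on C9 should make the alkene a good partner. The forecaster argued that making two carbons without hydrogen in the same event should push the barrier up somewhat and should reduce the energy released. It expected the step to remain clearly exothermic, since two pi bonds would become two sigma bonds.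

Now a convention is needed: energies are given in electronic energy at ωB97M-V/def2-TZVP//B3LYP-D3(BJ)/def2-SVP in the gas phase, unless something else is named, and a barrier is counted from the separated molecules. For this saddle point the calculation finds a barrier in electronic energy above the separated molecules at ωB97M-V/def2-TZVP//B3LYP-D3(BJ)/def2-SVP in the gas phase that comes to 12.1 kcal/mol. On the height of the climb: the blind forecast of 18.0 kcal/mol for the barrier in electronic energy above the separated molecules at ωB97M-V/def2-TZVP//B3LYP-D3(BJ)/def2-SVP in the gas phase came out 5.9 kcal/mol too high. The product side comes with a reaction energy in electronic energy between the separate, relaxed molecules of the two sides at ωB97M-V/def2-TZVP//B3LYP-D3(BJ)/def2-SVP in the gas phase that comes to -32.3 kcal/mol. The blind forecast of -26.0 kcal/mol for the reaction energy in electronic energy between the separate, relaxed molecules of the two sides at ωB97M-V/def2-TZVP//B3LYP-D3(BJ)/def2-SVP in the gas phase came out 6.3 kcal/mol too high.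

That answers the question for one convention only. Keep the geometries and change the level: the barrier in electronic energy above the separated molecules in the gas phase, always with the saddle point and the minima on both sides as optimised at B3LYP-D3(BJ)/def2-SVP, comes to 5.5 kcal/mol at B3LYP-D3(BJ)/def2-SVP, 5.5 kcal/mol at B3LYP-D3(BJ)/6-31G(d), 11.8 kcal/mol at M06-2X/def2-TZVP, 6.8 kcal/mol at PBE0-D3(BJ)/def2-TZVP and 12.1 kcal/mol at ωB97M-V/def2-TZVP. Each can be read against the geometry's own level. With the other small basis, set against B3LYP-D3(BJ)/def2-SVP, B3LYP-D3(BJ)/6-31G(d)//B3LYP-D3(BJ)/def2-SVP moves the barrier, counted from the separated molecules, by 0.1 kcal/mol, which counts as about the same, both in electronic energy in the gas phase. Next, set against B3LYP-D3(BJ)/def2-SVP, PBE0-D3(BJ)/def2-TZVP//B3LYP-D3(BJ)/def2-SVP raises the barrier, counted from the separated molecules, by 1.3 kcal/mol, both in electronic energy in the gas phase. Finally, set against B3LYP-D3(BJ)/def2-SVP, M06-2X/def2-TZVP//B3LYP-D3(BJ)/def2-SVP raises the barrier, counted from the separated molecules, by 6.3 kcal/mol, both in electronic energy in the gas phase.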